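Bonds to make and break, going by `O=[c:3]1[o:6][n:2][c:1]([CH2:9]c2ccc(-c3ccoc3)cc2)[o:8]1>>O=[C:3]=[O:6].c1cc(-c2ccc([CH2:9][N:2]=[C:1]=[O:8])cc2)co1`: C9-N2 forms, C9-C1 breaks, N2-O6 breaks, C3-O8 breaks. C1-O8 rises to a double bond, and O6-C3 rises to a double bond. So one bond forms and three break, all in the same step.

Left side first. It holds a five-membered ring; walking round it gives C1, O8, C3, O6, N2 and back to C1. C3 is a carbonyl carbon with an exocyclic oxygen, and it is bonded to both ring oxygens, O6 and O8. N2 is bonded to O6 and, by a double bond, to C1. C1 carries the methylene carbon C9, and C9 is attached to a phenylene ring that bears a furan ring para to it.

The right side has two molecules. One is carbon dioxide: C3 with O6 and the exocyclic oxygen. The other is an isocyanate, with a chain running from C9 to N2 to C1 to O8.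

Now atom by atom, as bookkeeping. C9 swaps one neighbour for another: C1 on the left, N2 on the right, while its two hydrogens and the phenylene ring stay. N2 gives up O6, takes C9 and stays double-bonded to C1. C1 gives up C9 and ends with two double bonds, one to N2 and one to O8. O8 ends bonded to C1 alone. The two cuts in the ring, at N2-O6 and at C3-O8, set C3 free with its two oxygens. Every changed bond lies in the ring or at C9, and the furan and phenylene rings stand outside the list.

How high is the saddle point for all of this?

Energies are electronic, at B3LYP-D3(BJ)/def2-SVP; the barrier is counted from the minimum at the reactant end of the path; each number in a solvent rests on single points at the gas-phase geometries and is set against the gas phase; 0.5 kcal/mol or less counts as about the same.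

The calculation gives a barrier of 37.0 kcal/mol in the gas phase for this step.

Acetonitrile raises the barrier by 1.0 kcal/mol in the conductor-like model and raises it by 1.2 kcal/mol in SMD.

Toluene raises the barrier by 0.5 kcal/mol in the conductor-like model and raises it by 0.7 kcal/mol in SMD: the first counts as about the same as in the gas phase.

Acetonitrile and toluene leave the barrier about where the other does, 0.5 kcal/mol apart, both in the conductor-like model.

The charges are IAO charges.

The labelled atoms are C1, N2, C3, O6, O8 and C9, that is the five ring atoms as drawn and the methylene carbon, and at them C9-N2 forms, C9-C1 breaks, N2-O6 breaks, C3-O8 breaks, C1-O8 rises to a double bond and O6-C3 rises to a double bond.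

The labelled atoms bear 0.34 e more charge, whatever its sign, at the transition state than at the reactant end of the path.

In every 100 steps computed alike whose labelled atoms bear over 0.10 e more charge, signs aside, at the transition state, acetonitrile in the conductor-like model lowers the barrier in 62, raises it in 17 and leaves it about the same in 21: this step belongs to the 17 with the higher barrier; in SMD acetonitrile raises this step's barrier.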